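Two bonds change in `CCOC(=O)C[S:3]C.COC[CH2:8][Br:5]>>CCOC(=O)C[S@+:3](C)[CH2:8]COC.[Br-:5]`: S3-C8 forms and C8-Br5 breaks. The step drawn here, read from left to right, is a bimolecular alkylation of a sulfide by an alkyl halide to a sulfonium salt. Reading the drawing: in `CCOC(=O)C[S:3]C`, S3 holds a methyl group and a methylene that carries the ester group, so two carbons in all. In `COC[CH2:8][Br:5]`, C8 is a methylene end holding Br5 and the rest of the methoxyethyl chain. On the right, S3 has three carbons and a formal positive charge, and Br5 stands alone as bromide with a formal negative charge.

Note to self: one saddle point, several numbers, all of them called the barrier. How high is it? Counted from where? What happens to the number at other levels on the same geometries? And what does the continuum medium do to it?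

Fix the convention now: barriers are counted from the separated molecules; unless something else is named they are given in electronic energy, in a conductor-like polarizable continuum model of acetonitrile, at ωB97M-V/def2-TZVP//B3LYP-D3(BJ)/ma-def2-SVP (with p functions on hydrogen); the geometries were optimised in that medium too. Then the saddle point carries a barrier of 21.0 kcal/mol in electronic energy above the separated molecules at ωB97M-V/def2-TZVP//B3LYP-D3(BJ)/ma-def2-SVP (with p functions on hydrogen) in a conductor-like polarizable continuum model of acetonitrile.

Now move the starting point of the count: the same saddle point carries a barrier of 23.8 kcal/mol in electronic energy above the complex of the two partners at ωB97M-V/def2-TZVP//B3LYP-D3(BJ)/ma-def2-SVP (with p functions on hydrogen) in a conductor-like polarizable continuum model of acetonitrile.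

Now the same question about the two zeros, put to the level that produced the geometries. Counted from the complex of the two partners the barrier in electronic energy at B3LYP-D3(BJ)/ma-def2-SVP (with p functions on hydrogen) in a conductor-like polarizable continuum model of acetonitrile is 3.7 kcal/mol higher than counted from the separated molecules. The depth of the complex is no sharp number here: in a double-zeta basis close partners borrow each other's basis functions, and that lowers both the complex and the transition state by a few kcal/mol against the separated molecules.

Next question: keep the zero at the separated molecules, keep the geometries, and change only the level of the energy. Side by side, the barrier in electronic energy above the separated molecules in a conductor-like polarizable continuum model of acetonitrile, always with the saddle point and the minima on both sides as optimised at B3LYP-D3(BJ)/ma-def2-SVP (with p functions on hydrogen), comes to 14.6 kcal/mol at B3LYP-D3(BJ)/ma-def2-SVP (with p functions on hydrogen), 21.1 kcal/mol at M06-2X/def2-TZVP, 18.1 kcal/mol at PBE0-D3(BJ)/def2-TZVP and 21.0 kcal/mol at ωB97M-V/def2-TZVP.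

Last, the continuum medium, with each comparison made on fixed geometries. Going from the gas phase to a conductor-like polarizable continuum model of dichloromethane at B3LYP-D3(BJ)/ma-def2-SVP (with p functions on hydrogen), both on the geometries optimised in a conductor-like polarizable continuum model of acetonitrile, in electronic energy, lowers the barrier, counted from the separated molecules, by 5.2 kcal/mol. Swap the medium and ask again. Going from the gas phase to a conductor-like polarizable continuum model of acetonitrile at B3LYP-D3(BJ)/ma-def2-SVP (with p functions on hydrogen), both on the geometries optimised in a conductor-like polarizable continuum model of acetonitrile, in electronic energy, lowers the barrier, counted from the separated molecules, by 5.9 kcal/mol. One more medium to check. Going from the gas phase to a conductor-like polarizable continuum model of water at B3LYP-D3(BJ)/ma-def2-SVP (with p functions on hydrogen), both on the geometries optimised in a conductor-like polarizable continuum model of acetonitrile, in electronic energy, lowers the barrier, counted from the separated molecules, by 6.0 kcal/mol.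

Where does the step lead, once the sulfonium salt and bromide are reached? The step shows a -6.7 kcal/mol reaction energy in electronic energy between the minima at the two ends of the path at ωB97M-V/def2-TZVP//B3LYP-D3(BJ)/ma-def2-SVP (with p functions on hydrogen) in a conductor-like polarizable continuum model of acetonitrile. The step also shows a -7.6 kcal/mol reaction energy in electronic energy between the minima at the two ends of the path at B3LYP-D3(BJ)/ma-def2-SVP (with p functions on hydrogen) in a conductor-like polarizable continuum model of acetonitrile.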